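I start with what sits on the reacting atoms. The dipole is `Cl[C:4]#[N+:9][O-:7]`: C4 carries a chlorine, N9 lies in the middle, O7 is the charged end. The partner is `CC(=O)O[C:2]1=[CH:5]CCCC1`: C2 carries the acetoxy group, C5 carries a hydrogen, and both belong to a six-membered ring. In the product `CC(=O)O[C@:2]12CCCC[C@H:5]1[O:7][N:9]=[C:4]2Cl` a new bond C4-C2 forms. A second new bond O7-C5 forms. C4-N9 drops to a double bond. C2-C5 drops to a single bond. The reacting atoms close a ring of five atoms.

Now I ask how high the climb should be. The forecaster reasoned that the ester oxygen feeds the double bond, so that C5 would be the carbon best suited to meet C4. It reasoned that the pairing drawn here is the opposite one. It expected a poorer orbital match, and it expected chlorine and acetoxy to get in each other's way at a carbon with four substituents. The barrier should then lie toward the upper end for additions of this kind.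

What about the energy released? The forecaster argued that two pi bonds become two sigma bonds and that the charge separation of the dipole is relieved. It expected the ring fusion and the quaternary carbon to cost only a small part of that gain.

I need a convention before any energy: the level is ωB97M-V/def2-TZVP//B3LYP-D3(BJ)/def2-SVP in the gas phase and the energies are given in electronic energy, unless something else is named; a barrier is counted from the separated molecules. The saddle point comes out with a 12.5 kcal/mol barrier in electronic energy above the separated molecules at ωB97M-V/def2-TZVP//B3LYP-D3(BJ)/def2-SVP in the gas phase. On the height of the climb, the blind forecast of 15.0 kcal/mol for the barrier in electronic energy above the separated molecules at ωB97M-V/def2-TZVP//B3LYP-D3(BJ)/def2-SVP in the gas phase lies 2.5 kcal/mol over the calculated value. The product side stands at a -60.0 kcal/mol reaction energy in electronic energy between the separate, relaxed molecules of the two sides at ωB97M-V/def2-TZVP//B3LYP-D3(BJ)/def2-SVP in the gas phase. The blind forecast of -44.0 kcal/mol for the reaction energy in electronic energy between the separate, relaxed molecules of the two sides at ωB97M-V/def2-TZVP//B3LYP-D3(BJ)/def2-SVP in the gas phase lies 16.0 kcal/mol over the calculated value.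

One saddle point, several levels, so I set them side by side: on the geometries optimised at B3LYP-D3(BJ)/def2-SVP, the saddle point's and those of the minima on both sides, the barrier in electronic energy above the separated molecules in the gas phase comes to 7.8 kcal/mol at B3LYP-D3(BJ)/def2-SVP, 13.9 kcal/mol at B3LYP/6-31G(d), 5.3 kcal/mol at B3LYP-D3(BJ)/6-31G(d), 12.1 kcal/mol at M06-2X/6-31G(d) and 12.5 kcal/mol at ωB97M-V/def2-TZVP. Next I take each shift against the geometry's own level. With dispersion left off, going from B3LYP-D3(BJ)/def2-SVP to B3LYP/6-31G(d)//B3LYP-D3(BJ)/def2-SVP, in electronic energy in the gas phase, raises the barrier, counted from the separated molecules, by 6.1 kcal/mol. With the functional kept, going from B3LYP-D3(BJ)/def2-SVP to B3LYP-D3(BJ)/6-31G(d)//B3LYP-D3(BJ)/def2-SVP, in electronic energy in the gas phase, lowers the barrier, counted from the separated molecules, by 2.4 kcal/mol. For the remaining functional, going from B3LYP-D3(BJ)/def2-SVP to M06-2X/6-31G(d)//B3LYP-D3(BJ)/def2-SVP, in electronic energy in the gas phase, raises the barrier, counted from the separated molecules, by 4.3 kcal/mol.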